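`Cl[C:8]#[N+:4][O-:1].CC/[CH:9]=[CH:2]\C`

Five atoms make up the ring in which the bonds change: C8, N4 and O1 from one molecule, C9 and C2 from the other. The whole reaction is drawn as `Cl[C:8]#[N+:4][O-:1].CC/[CH:9]=[CH:2]\C>>CC[C@@H:9]1[C:8](Cl)=[N:4][O:1][C@@H:2]1C`.

One partner, `Cl[C:8]#[N+:4][O-:1]`, is a nitrile oxide. Its three-atom chain runs from carbon through nitrogen to oxygen: a triple bond joins C8 to N4, and a single bond joins N4 to O1. As drawn, N4 carries a formal positive charge and O1 a formal negative charge. A chlorine atom on C8 is the one substituent, and the molecule holds no hydrogen.

The other partner, `CC/[CH:9]=[CH:2]\C`, is a cis alkene of five carbons. Its double bond joins C9 and C2. Each of these two carbons carries one hydrogen and one alkyl group: an ethyl group on C9 and a methyl group on C2, cis to each other across the double bond.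

The two ends of the three-atom chain attach to the two ends of the double bond. Two bonds form: C8-C9 joins the chain's carbon end to the ethyl-bearing carbon, and O1-C2 joins its oxygen end to the methyl-bearing carbon. In the same step, C9-C2 drops to a single bond and C8-N4 drops to a double bond. The formal charges are gone from the drawn product.

That product, `CC[C@@H:9]1[C:8](Cl)=[N:4][O:1][C@@H:2]1C`, is a five-membered ring. Going round it, the atoms are O1, N4, C8, C9 and C2, and then O1 again. The chlorine stays on C8, now a ring carbon double-bonded to nitrogen. The ethyl group stays on C9, the ring carbon between C8 and C2. The methyl group stays on C2, the ring carbon attached to oxygen. Both C9 and C2 keep their hydrogen and are drawn as stereocentres.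

A card of this reaction's class is counted over 43 reactions that we have computed ourselves, each with a path that joins its two ends; each is, as drawn, a 1,3-dipolar cycloaddition of a nitrile oxide to an alkene; all of them pair a nitrile oxide with a (Z)-1,2-disubstituted alkene, and vary in the group on the nitrile oxide's carbon and in the (Z) group across the double bond from the methyl group. At ωB97M-V/def2-TZVP//B3LYP-D3(BJ)/def2-SVP in the gas phase, all energies are electronic; a barrier counts from the separated molecules. On the card the middle eight tenths of the barriers run from 7.0 kcal/mol to 14.9 kcal/mol, around a median of 10.3 kcal/mol. How far such an estimate carries, the members show: left out in turn and given the median of the others, they are missed by 2.7 kcal/mol on the mean; for 37% of them the estimate lies within two kcal/mol. The card's estimate for this reaction, made without it, comes to 10.3 kcal/mol. Its calculated barrier is 9.1 kcal/mol. Against the card's middle eight tenths this barrier lies inside the span. The estimate is 1.2 kcal/mol too high; this miss is smaller than the card's mean error, 2.7 kcal/mol. At the saddle point, C8-C9 measures 2.18 Å to 2.34 Å in eight of ten of the card's reactions, 2.24 Å by the card's estimate and 2.32 Å in the calculation; O1-C2 measures 2.32 Å to 2.65 Å in eight of ten of the card's reactions, 2.48 Å by the card's estimate and 2.47 Å in the calculation. As judged by how far its bonds have changed, the saddle point is early.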